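Notes to self, this one starts from what the forecaster had in front of it. It had no number of the calculation. It had the structures, the bonds that change, the level, the medium and what was asked.

The step as drawn: `CO[C@H]1[C@H](C)[C@@H:3]2[CH:4]=[N:1][C@H:2]1[N:6]=[N:7]2>>CO[C@H]1[C@H](C)[CH:3]=[CH:4][N:1]=[CH:2]1.[N:7]#[N:6]`.

The step drawn here, read from left to right, is a retro-Diels-Alder loss of dinitrogen from the bridged adduct of an azine and an alkene or allene.

Reading the drawing: C2 and C3 are the bridgeheads, and the bridge between them is the azo unit of N6 and N7. C2 carries N1 and the methoxy-bearing carbon. C3 carries C4 and the methyl-bearing carbon. C4 and N1 are joined by the imine double bond of the reactant. Two bonds break, C3-N7 and N6-C2, and the two bridge nitrogens leave as dinitrogen. In the same step C3-C4 rises to a double bond, C2-N1 rises to a double bond, N7-N6 rises to a triple bond, and N1-C4 drops to a single bond. The drawn product keeps a six-membered ring with one nitrogen in it.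

Now the forecast, in its order of thought. The forecaster reasoned that loss of dinitrogen would be strongly downhill, since that small molecule is extremely stable. It concluded that the transition state should be early and should look like the reactant. The forecaster argued that a real barrier should remain, since the bridgehead carbons would have to rehybridize and the bridge would have to slide off in a concerted way. It also reasoned that the new ring would offer no special gain to pull that barrier very low.

For the lengths, the forecaster reasoned that C2 would take on partial positive character as N6-C2 stretched, and that the lone pair of the neighbouring nitrogen would stabilize it, but this last premise is probably mistaken, since the lone pair of N1 lies in the imine plane, poorly aligned with the breaking bond. On that premise, C3 was expected to get less help from its own neighbours. The forecaster concluded that N6-C2 should be noticeably longer than C3-N7 at the transition state. Both were expected to look like partly broken bonds.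

On to the calculation, with the energies. Energies are given in electronic energy at ωB97M-V/def2-TZVP//B3LYP-D3(BJ)/def2-SVP in the gas phase and a barrier is counted from the reactant at its lowest located minimum, unless something else is named. Across the whole step the calculation arrives at a reaction energy of -33.3 kcal/mol at ωB97M-V/def2-TZVP//B3LYP-D3(BJ)/def2-SVP in the gas phase, in electronic energy, between the separate, relaxed molecules of the two sides. For the climb to the saddle point, on the geometries optimised at B3LYP-D3(BJ)/def2-SVP, the saddle point's and those of the minima on both sides, the barrier in electronic energy above the reactant at its lowest located minimum in the gas phase comes to 7.9 kcal/mol at B3LYP-D3(BJ)/def2-SVP, 9.6 kcal/mol at M06-2X/6-311+G(d,p), 11.6 kcal/mol at PBE0-D3(BJ)/def2-SVP, 11.5 kcal/mol at ωB97X-D/6-311+G(d,p) and 11.0 kcal/mol at ωB97M-V/def2-TZVP. The blind forecast of 26.0 kcal/mol for the barrier in electronic energy above the reactant at its lowest located minimum at ωB97M-V/def2-TZVP//B3LYP-D3(BJ)/def2-SVP in the gas phase proved 15.0 kcal/mol too high.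

Now the breaking bonds, one at a time. The optimised structures give C3-N7 as a C3-N7 distance of 1.51 Å at the reactant end of the path and a C3-N7 distance of 1.86 Å at the transition state. The forecast of 2.05 Å for C3-N7 proved 0.19 Å too long. The other bond, N6-C2, comes out as an N6-C2 distance of 1.51 Å at the reactant end of the path and an N6-C2 distance of 1.79 Å at the transition state. The forecast of 2.25 Å for N6-C2 proved 0.46 Å too long. Side by side, C3-N7 at the transition state, 1.86 Å, is longer than N6-C2, 1.79 Å. The forecast that N6-C2 would be the longer bond did not hold.

Distances alone leave open how far the electrons have moved, so bond orders come next. By bond order is meant the Wiberg bond order in the IAO basis, by charge the IAO charge, at B3LYP-D3(BJ)/def2-SVP. The bond order of C3-N7 at the transition state, 0.56, and that of N6-C2, 0.59, are about the same. Around the ring the saddle point carries a bond order of 1.26 for C3-C4 at the transition state, a bond order of 1.27 for C2-N1 and a bond order of 1.57 for N1-C4. The leaving bridge shows a bond order of 2.35 for N7-N6.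

Then the progress of each breaking bond. C3-N7 has made 40% of its change in bond order, and N6-C2 has made 37% of its change in bond order. The two breaking bonds have made 38% of their change in bond order on average. At the transition state, C3-N7 and N6-C2 are about equally far along. Along the path the bonds change in one stage. The blind forecast that the transition state would be early holds: this is an early transition state.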